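`C=[C:4]([CH:5]=[C:6](C)C)[NH:9]N`

One bond has to be made in this step: N9-C6 forms. None has to be broken outright. In the reactant `C=[C:4]([CH:5]=[C:6](C)C)[NH:9]N` the nitrogen N9 bears a hydrogen and an amino group and is attached to C4. C4 also carries a terminal methylene group and is joined to C5. C5 is drawn with a double bond to C6, the carbon that holds two methyl groups. N9 and C6 are thus the ends of a chain of four atoms, N9, C4, C5 and C6, and joining them closes that chain. In the product `C=[C:4]1[CH-:5][C:6](C)(C)[N@@H+:9]1N` N9 has four substituents and a formal positive charge, C5 a formal negative charge, and C6-C5 drops to a single bond. The whole change reads `C=[C:4]([CH:5]=[C:6](C)C)[NH:9]N>>C=[C:4]1[CH-:5][C:6](C)(C)[N@@H+:9]1N`. At the saddle point the reacting atoms form a ring of four atoms. The geometry of that saddle point, and those of the minima on both sides, were optimised at B3LYP-D3(BJ)/def2-SVP in the gas phase; every other level enters as a single point on those geometries.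

Three questions are open. How high is the barrier to closing N9-C6? How does the energy of the charge-separated product compare with that of the neutral chain? And by how much does each number move when the level of theory is changed while the geometries stay as they are?

An energy convention comes before any answer: what follows is electronic energy at B3LYP-D3(BJ)/def2-SVP in the gas phase wherever nothing else is named, with each barrier counted from the minimum at the reactant end of the path. For the climb to the saddle point the calculation gives a barrier of 63.2 kcal/mol in electronic energy above the minimum at the reactant end of the path at B3LYP-D3(BJ)/def2-SVP in the gas phase. With the same functional and basis set but the dispersion term left out, the calculation gives a barrier of 64.1 kcal/mol in electronic energy above the minimum at the reactant end of the path at B3LYP/def2-SVP//B3LYP-D3(BJ)/def2-SVP in the gas phase. The next functional, in the triple-zeta basis set, yields a barrier of 64.0 kcal/mol in electronic energy above the minimum at the reactant end of the path at M06-2X/def2-TZVP//B3LYP-D3(BJ)/def2-SVP in the gas phase. The last functional of the series yields a barrier of 62.4 kcal/mol in electronic energy above the minimum at the reactant end of the path at ωB97M-V/def2-TZVP//B3LYP-D3(BJ)/def2-SVP in the gas phase.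

The reaction energies are taken in the same order of levels. At the geometry's own level the calculation gives a reaction energy of 55.6 kcal/mol in electronic energy between the minima at the two ends of the path at B3LYP-D3(BJ)/def2-SVP in the gas phase. Leaving out the dispersion term gives a reaction energy of 56.7 kcal/mol in electronic energy between the minima at the two ends of the path at B3LYP/def2-SVP//B3LYP-D3(BJ)/def2-SVP in the gas phase. The two remaining functionals give a reaction energy of 53.9 kcal/mol in electronic energy between the minima at the two ends of the path at M06-2X/def2-TZVP//B3LYP-D3(BJ)/def2-SVP in the gas phase and a reaction energy of 52.8 kcal/mol in electronic energy between the minima at the two ends of the path at ωB97M-V/def2-TZVP//B3LYP-D3(BJ)/def2-SVP in the gas phase.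

There remain the shifts of the barrier against the geometry's own level. As for the dispersion term, at B3LYP-D3(BJ)/def2-SVP, in electronic energy, the D3(BJ) dispersion term moves the barrier, counted from the minimum at the reactant end of the path, by 0.9 kcal/mol, which counts as about the same. For the next functional, going from B3LYP-D3(BJ)/def2-SVP to M06-2X/def2-TZVP//B3LYP-D3(BJ)/def2-SVP, in electronic energy in the gas phase, moves the barrier, counted from the minimum at the reactant end of the path, by 0.8 kcal/mol, which counts as about the same. For the last one, going from B3LYP-D3(BJ)/def2-SVP to ωB97M-V/def2-TZVP//B3LYP-D3(BJ)/def2-SVP, in electronic energy in the gas phase, moves the barrier, counted from the minimum at the reactant end of the path, by 0.8 kcal/mol, which counts as about the same.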